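`O=[N+]([O-])/[CH:5]=[CH:4]/[O:8][CH2:2][CH:1]=[CH2:7]>>O=[N+]([O-])[C@@H:5]([CH2:7][CH:1]=[CH2:2])[CH:4]=[O:8]`

Which has come furthest at the transition state: the bond between the ether oxygen and the allyl methylene carbon, or the new bond between the nitro-bearing vinyl carbon and the terminal carbon of the allyl group?

The reactant `O=[N+]([O-])/[CH:5]=[CH:4]/[O:8][CH2:2][CH:1]=[CH2:7]` is an allyl vinyl ether with a nitro group on the outer vinyl carbon. The product `O=[N+]([O-])[C@@H:5]([CH2:7][CH:1]=[CH2:2])[CH:4]=[O:8]` is an aldehyde whose neighbouring carbon holds the nitro group and an allyl chain. C5-C7 forms and O8-C2 breaks, within a chair-shaped ring of six reacting atoms.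

Reactant end of the path, transition state, product end: in that order, the Wiberg orders (IAO basis, at B3LYP-D3(BJ)/def2-SVP) of the bonds that change: C5-C7 0.00, 0.27, 0.96; O8-C2 0.91, 0.41, 0.00; C4-O8 1.15, 1.44, 1.96; C2-C1 1.03, 1.38, 1.97; C5-C4 1.70, 1.43, 0.95; C1-C7 1.97, 1.56, 1.03.

O8-C2 joins the ether oxygen to the allyl methylene carbon, and C5-C7 joins the nitro-bearing carbon to the allyl terminus; of the bonds that form or break, O8-C2, which breaks, has come furthest at the transition state, 55% of its change in bond order, and C5-C7, which forms, least, 28%.

Over the bonds that form or break (C5-C7 and O8-C2), and not over those that only change their order, the synchronicity at the transition state comes to 0.68; at 1 all of them would have gone through the same share of their change in bond order.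

The IAO charges on the labelled atoms, at B3LYP-D3(BJ)/def2-SVP, in e, again at the reactant end of the path, the transition state and the product end: C5 -0.18, -0.15, -0.09; C4 0.11, 0.16, 0.26; O8 -0.29, -0.40, -0.34; C2 -0.04, -0.11, -0.27; C1 -0.15, -0.16, -0.13; C7 -0.27, -0.20, -0.24.

O8 is the ether oxygen of the reactant, placed between the vinyl carbon C4 and the allyl methylene carbon C2, and it is the carbonyl oxygen of the aldehyde in the product. In the calculation, the largest shift toward negative charge among the labelled atoms on the way to the transition state is O8's: 0.11 e.

Added up over the changing bonds that end at one atom, the Wiberg orders at the reactant end of the path, at the transition state and at the product end come to: O8 (O8-C2 and C4-O8): 2.06, 1.85, 1.96, lowest at the transition state.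

For the passage of the allyl group from O8 to C5, the calculation finds a barrier in electronic energy above the reactant at its lowest located minimum at ωB97M-V/def2-TZVP//B3LYP-D3(BJ)/def2-SVP in the gas phase that comes to 32.6 kcal/mol.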